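In `N#C/[CH:8]=[CH:7]/[CH:1]=[CH2:5].C[C:6]#[C:2]C=O>>C[C:6]1=[C:2](C=O)[C@H:8](C#N)[CH:7]=[CH:1][CH2:5]1`, a cyano group sits on C8, at one end of the chain C8, C7, C1, C5, and the other end of that chain, C5, is a methylene end. In the alkyne, C6 carries a methyl group and C2 carries the aldehyde group. C5-C6 forms between the methylene end and the methyl-bearing alkyne carbon, and C8-C2 forms between the cyano-bearing carbon and the aldehyde-bearing alkyne carbon. The product has a six-membered ring through C5, C6, C2, C8, C7 and C1. Within that ring, C1-C7 rises to a double bond, while C5-C1 and C7-C8 each drop to a single bond and C2-C6 drops from a triple to a double bond. The step drawn here, read from left to right, is a Diels-Alder reaction with an alkyne as the dienophile. Turning an acyl group about its bond to the alkyne carbon can give more than one saddle point, and only one of them is given here, so its barrier is not shown to be the lowest; a check of eight reactions of amide, aldehyde, trifluoromethyl ketone and diester alkynes (b3lyp-d3bj with def2-svp, up to five starts each) found two to four, the two lowest about the same in height on six, close on two.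

The saddle point, whose reacting atoms form a ring of six atoms, and the minima on both sides were optimised at B3LYP-D3(BJ)/def2-SVP in gas phase. Every other level in this account is a single point on those structures. How high does the saddle point lie above the separated molecules at the level of the optimisation? How far does the barrier differ from that value at each of the other levels? And what reaction energy belongs to each level?

For what comes next, unless something else is named, barriers are counted from the separated molecules and given in electronic energy, in the gas phase, at B3LYP-D3(BJ)/def2-SVP. The shifts come first, level by level. Opening the series, with B3LYP-D3(BJ)/def2-SVP as the reference, B3LYP/6-31G(d)//B3LYP-D3(BJ)/def2-SVP gives a barrier, counted from the separated molecules, that is 8.1 kcal/mol higher, in electronic energy in the gas phase. Next in line, with B3LYP-D3(BJ)/def2-SVP as the reference, B3LYP-D3(BJ)/6-31G(d)//B3LYP-D3(BJ)/def2-SVP gives a barrier, counted from the separated molecules, that is 1.1 kcal/mol lower, in electronic energy in the gas phase. Moving on to the next name in the series, with B3LYP-D3(BJ)/def2-SVP as the reference, PBE0-D3(BJ)/def2-SVP//B3LYP-D3(BJ)/def2-SVP gives a barrier, counted from the separated molecules, that is 1.5 kcal/mol lower, in electronic energy in the gas phase. Staying with that name and changing the basis set, with B3LYP-D3(BJ)/def2-SVP as the reference, PBE0-D3(BJ)/def2-TZVP//B3LYP-D3(BJ)/def2-SVP moves the barrier, counted from the separated molecules, by no more than 0.2 kcal/mol, in electronic energy in the gas phase: the two values count as about the same. Closing the series, with B3LYP-D3(BJ)/def2-SVP as the reference, ωB97X-D/def2-SVP//B3LYP-D3(BJ)/def2-SVP gives a barrier, counted from the separated molecules, that is 4.6 kcal/mol higher, in electronic energy in the gas phase.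

Now the barriers themselves, in the same order of levels, headed by the level of the optimisation. Keeping the structures of the saddle point and of the minima on both sides as B3LYP-D3(BJ)/def2-SVP gave them, the barrier in electronic energy above the separated molecules in the gas phase is 16.6 kcal/mol at B3LYP-D3(BJ)/def2-SVP, 24.7 kcal/mol at B3LYP/6-31G(d), 15.5 kcal/mol at B3LYP-D3(BJ)/6-31G(d), 15.1 kcal/mol at PBE0-D3(BJ)/def2-SVP, 16.8 kcal/mol at PBE0-D3(BJ)/def2-TZVP and 21.2 kcal/mol at ωB97X-D/def2-SVP.

The reaction energies take the same order. The level of the optimisation assigns the step a reaction energy of -60.1 kcal/mol in electronic energy between the separate, relaxed molecules of the two sides at B3LYP-D3(BJ)/def2-SVP in the gas phase. The series of single points opens with a reaction energy of -50.5 kcal/mol in electronic energy between the separate, relaxed molecules of the two sides at B3LYP/6-31G(d)//B3LYP-D3(BJ)/def2-SVP in the gas phase. Next stands a reaction energy of -59.9 kcal/mol in electronic energy between the separate, relaxed molecules of the two sides at B3LYP-D3(BJ)/6-31G(d)//B3LYP-D3(BJ)/def2-SVP in the gas phase. Then comes a reaction energy of -70.2 kcal/mol in electronic energy between the separate, relaxed molecules of the two sides at PBE0-D3(BJ)/def2-SVP//B3LYP-D3(BJ)/def2-SVP in the gas phase. Behind it stands a reaction energy of -63.7 kcal/mol in electronic energy between the separate, relaxed molecules of the two sides at PBE0-D3(BJ)/def2-TZVP//B3LYP-D3(BJ)/def2-SVP in the gas phase. The series closes with a reaction energy of -66.8 kcal/mol in electronic energy between the separate, relaxed molecules of the two sides at ωB97X-D/def2-SVP//B3LYP-D3(BJ)/def2-SVP in the gas phase.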